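`CC(C)C1(C)CC[C:1](=[O+:2][O-:7])[CH2:4]C1`

How can one and the same step have several barriers, and which number is the barrier?

The bonds to watch are H4-O7, which forms, and H4-C4, which breaks, in `CC(C)C1(C)CC[C:1](=[O+:2][O-:7])[CH2:4]C1>>CC(C)[C@]1(C)CC[C:1]([O:2][OH:7])=[CH:4]C1`. In the same step, C4-C1 rises to a double bond and C1-O2 drops to a single bond. H4 leaves the ring carbon C4 and ends on O7. The formal charges on O2 and O7 are gone in the product, where O2 stands between C1 and O7. The ring is six-membered as drawn, and one of its carbons carries a methyl group and an isopropyl group. That ring stays whole.

As drawn, from left to right, this step is a 1,4-shift of a hydrogen from the syn alkyl group of a carbonyl oxide to its end oxygen.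

One saddle point can be quoted as several numbers, all correct, so let us put the questions in order. How high is the saddle point? From which starting point is that height counted? What happens to the number when the method changes on unchanged structures? And what does a continuum solvent do to it?

For this step, energies are given in electronic energy at ωB97M-V/def2-TZVP//B3LYP-D3(BJ)/def2-SVP in the gas phase and a barrier is counted from the reactant at its lowest located minimum, unless something else is named. The step has a barrier of 14.5 kcal/mol at ωB97M-V/def2-TZVP//B3LYP-D3(BJ)/def2-SVP in the gas phase, in electronic energy, above the reactant at its lowest located minimum. The path also begins from a starting point of its own, and that count gives a barrier of 14.5 kcal/mol at ωB97M-V/def2-TZVP//B3LYP-D3(BJ)/def2-SVP in the gas phase, in electronic energy, above the minimum at the reactant end of the path.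

Next comes the level of theory, the second thing that a quoted number depends on. Level after level on the same structures (the saddle point and the minima on both sides, from B3LYP-D3(BJ)/def2-SVP), the barrier in electronic energy above the reactant at its lowest located minimum in the gas phase reads 14.7 kcal/mol at B3LYP-D3(BJ)/def2-SVP, 16.1 kcal/mol at M06-2X/6-31G(d), 14.1 kcal/mol at PBE0-D3(BJ)/def2-TZVP, 16.4 kcal/mol at ωB97X-D/def2-TZVP and 14.5 kcal/mol at ωB97M-V/def2-TZVP.

Each of the other levels can be held against the level that produced the geometries. Set against B3LYP-D3(BJ)/def2-SVP, M06-2X/6-31G(d)//B3LYP-D3(BJ)/def2-SVP raises the barrier, counted from the reactant at its lowest located minimum, by 1.4 kcal/mol; both barriers are in electronic energy in the gas phase. Next, set against B3LYP-D3(BJ)/def2-SVP, PBE0-D3(BJ)/def2-TZVP//B3LYP-D3(BJ)/def2-SVP moves the barrier, counted from the reactant at its lowest located minimum, by 0.6 kcal/mol: the two values count as about the same; both barriers are in electronic energy in the gas phase. The third comparison runs the same way: set against B3LYP-D3(BJ)/def2-SVP, ωB97X-D/def2-TZVP//B3LYP-D3(BJ)/def2-SVP raises the barrier, counted from the reactant at its lowest located minimum, by 1.7 kcal/mol; both barriers are in electronic energy in the gas phase.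

The last thing to vary is the medium, and there the calculation has four settings to offer. With the first of them, at B3LYP-D3(BJ)/def2-SVP, in electronic energy, a conductor-like polarizable continuum model of acetonitrile in place of the gas phase raises the barrier, counted from the reactant at its lowest located minimum, by 3.1 kcal/mol. With the second, at B3LYP-D3(BJ)/def2-SVP, in electronic energy, the SMD (solvation model based on density) continuum model of acetonitrile in place of the gas phase raises the barrier, counted from the reactant at its lowest located minimum, by 2.6 kcal/mol. Turning to the other solvent, at B3LYP-D3(BJ)/def2-SVP, in electronic energy, a conductor-like polarizable continuum model of toluene in place of the gas phase raises the barrier, counted from the reactant at its lowest located minimum, by 1.6 kcal/mol. Finally, at B3LYP-D3(BJ)/def2-SVP, in electronic energy, the SMD (solvation model based on density) continuum model of toluene in place of the gas phase raises the barrier, counted from the reactant at its lowest located minimum, by 1.1 kcal/mol.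

Where does the step lead? The step has a reaction energy of -18.9 kcal/mol at B3LYP-D3(BJ)/def2-SVP in the gas phase, in electronic energy, between the minima at the two ends of the path. It carries a reaction energy of -21.2 kcal/mol at ωB97M-V/def2-TZVP//B3LYP-D3(BJ)/def2-SVP in the gas phase, in electronic energy, between the minima at the two ends of the path.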